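The forecaster thought first of the acetyl group on the negative end of the three-nitrogen chain. Let us write both molecules on the board with their labels: `CC(=O)[N-:2]/[N+:6](C)=[N:7]/C.c1csc([C:9]#[CH:5])c1>>CC(=O)[N:2]1[N:6](C)[N:7](C)[CH:5]=[C:9]1c1cccs1`. As drawn, from left to right, this step is a 1,3-dipolar cycloaddition of an azimine to an alkyne. Partner A is `C/[N:7]=[N+:6](\C)[N-:2]C(C)=O`, which bears N2, N6 and N7, and partner B is `[CH:5]#[C:9]c1cccs1`, which bears C5 and C9.

We read the drawing slowly. N2 carries the acetyl group and the formal negative charge. N6 stands in the middle of the chain with a methyl group and the formal positive charge. N7 carries the other methyl group and is double-bonded to N6. C5 is the terminal alkyne carbon with its hydrogen, and C9 bears the thiophene ring. Reading across the arrow, N7-C5 and N2-C9 are new bonds. N7-N6 drops to a single bond, and C5-C9 goes from triple to double as drawn. The product holds a five-membered ring of three nitrogens and two carbons.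

Now let us follow the forecaster's argument. The forecaster reasoned that the acetyl group would delocalize the negative charge of N2 into its carbonyl. That should lower the nucleophilicity of N2 and shift frontier density toward N7, which was expected to be the better donor end. On the alkyne, the forecaster judged C5 to be the more exposed and more electrophilic carbon. The thiophene ring should stabilize charge developing at C9 by conjugation. The forecaster concluded that N7 should reach for C5 and that N7-C5 would be the more advanced and shorter bond at the saddle point, with N2-C9 trailing at a greater distance.

For the barrier, the forecaster reasoned that a reactive dipole and a conjugated alkyne would keep the intrinsic electronic climb in check, and it reasoned that the entropic cost of bringing two molecules together would come on top. The forecaster pictured the transition state as central overall.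

Now we go to the calculation and take the saddle point bond by bond. The optimised structure has an N7-C5 distance of 1.95 Å at the transition state. The forecast of 2.12 Å for N7-C5 is 0.17 Å longer than the calculated value. At the other end of the dipole we find an N2-C9 distance of 2.48 Å. The forecast of 2.45 Å for N2-C9 is 0.03 Å shorter than the calculated value and counts as a hit. For scale, we write beside these an N7-C5 distance of 1.38 Å at the product end of the path and an N2-C9 distance of 1.45 Å.

For the next question we need a convention on the board: the charges are IAO charges and the bond orders are of Wiberg's kind, in the IAO basis, at B3LYP-D3(BJ)/def2-SVP. How far have the bonds come at the saddle point? The new ring bonds stand as N7-C5 with a bond order of 0.43 at the transition state and N2-C9 with a bond order of 0.17. In the old multiple bonds we read N7-N6 with a bond order of 1.33 and C5-C9 with a bond order of 2.39. N7-C5 has covered 37% of the way to its product bond order, and N2-C9 has covered 17% of the way to its product bond order. On average the two forming bonds stand at 27% of their change in bond order. The blind forecast that the transition state would be central does not hold: this is an early transition state. Along the path the bonds change in one stage.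

We turn to energies, and here is our convention: barriers are counted from the separated molecules; unless something else is named they are given in free energy (low modes after Grimme, 1 M), in the gas phase, at ωB97M-V/def2-TZVP//B3LYP-D3(BJ)/def2-SVP. Let us look at the frontier orbitals. The gap from the HOMO of partner A to the LUMO of partner B at B3LYP-D3(BJ)/def2-SVP, 5.2 eV, is larger than the gap from the HOMO of partner B to the LUMO of partner A at B3LYP-D3(BJ)/def2-SVP, 4.2 eV. Does charge pass between the partners? The computed saddle point carries a net charge of 0.01 e on partner A at the transition state and a net charge of -0.01 e on partner B at the transition state.

What does reaching the saddle point cost each partner? The electronic distortion energy of partner B at B3LYP-D3(BJ)/def2-SVP in the gas phase, 9.3 kcal/mol, is larger than that of partner A, 6.8 kcal/mol. Once distorted, the two meet with an electronic interaction energy of -10.1 kcal/mol between the two distorted partners at the transition state at B3LYP-D3(BJ)/def2-SVP in the gas phase. For the step as a whole we note a -46.4 kcal/mol reaction energy in free energy (low modes after Grimme, 1 M) between the separate, relaxed molecules of the two sides at ωB97M-V/def2-TZVP//B3LYP-D3(BJ)/def2-SVP in the gas phase.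

That leaves the climb itself. The calculation gives a 5.9 kcal/mol barrier in electronic energy above the separated molecules at B3LYP-D3(BJ)/def2-SVP in the gas phase. For the free energy we arrive at a 28.0 kcal/mol barrier in free energy (low modes after Grimme, 1 M) above the separated molecules at ωB97M-V/def2-TZVP//B3LYP-D3(BJ)/def2-SVP in the gas phase. The blind forecast of 23.0 kcal/mol for the barrier in free energy (low modes after Grimme, 1 M) above the separated molecules at ωB97M-V/def2-TZVP//B3LYP-D3(BJ)/def2-SVP in the gas phase lies 5.0 kcal/mol under the calculated value.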